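What has to change in `C[C:5]1=[N:7][C@H:8](C)[CH2:2]1>>C[C:5](/[N:7]=[CH:8]/C)=[CH2:2]`: C2-C8 breaks, C2-C5 rises to a double bond, N7-C8 rises to a double bond, and C5-N7 drops to a single bond. No new pair of atoms gets bonded; all the action is among the four atoms already in the ring.

The step drawn here, read from left to right, is a four-electron ring opening of a 1-azetine.

Next, what sits on those atoms. The reactant is a four-membered ring. C5 carries a methyl group, C8 carries a methyl group and a hydrogen, and C2 is a methylene that links C5 and C8 in the ring. C8 is drawn as a stereocentre in the reactant; in the product it is a doubly bonded carbon that still holds its hydrogen and its methyl group. C2 ends up as a methylene end on C5.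

Bond orders are Wiberg bond orders in the IAO basis and charges are IAO charges, at B3LYP-D3(BJ)/def2-SVP.

Open questions for later me. How long is C2-C8 at the saddle point? Do the three bonds that only change order keep pace with the break? Does charge shift on the two ends of C2-C8? How high is the climb, and where does the step end?

Start with the bond that goes. The optimised reactant has a C2-C8 distance of 1.56 Å at the reactant end of the path, and the saddle point has a C2-C8 distance of 2.12 Å at the transition state. In terms of bond order, the same structure has a bond order of 0.57 for C2-C8, and C2-C8 has covered 44% of the way to its product bond order.

Now the other three bonds. This structure carries a bond order of 1.32 for C2-C5, a bond order of 1.33 for N7-C8 and a bond order of 1.54 for C5-N7.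

Charges next, each atom at both points. For C2 the calculation has -0.30 e on C2 at the reactant end of the path beside -0.37 e on C2 at the transition state. For C8 the pair is 0.03 e on C8 at the reactant end of the path and 0.07 e on C8 at the transition state.

Where does the saddle point lie between the two ends? The transition state is central, and the path has a single stage.

Now the energies. The level is ωB97X-D/def2-SVP//B3LYP-D3(BJ)/def2-SVP in the gas phase and the energies are given in electronic energy, unless something else is named; a barrier is counted from the reactant at its lowest located minimum. The step costs a barrier of 38.3 kcal/mol in electronic energy above the reactant at its lowest located minimum at ωB97X-D/def2-SVP//B3LYP-D3(BJ)/def2-SVP in the gas phase.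

And the end point, with `C=C(C)/N=C/C` formed from `CC1=N[C@H](C)C1`? The step closes with a reaction energy of -0.4 kcal/mol in electronic energy between the separate, relaxed molecules of the two sides at ωB97X-D/def2-SVP//B3LYP-D3(BJ)/def2-SVP in the gas phase.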